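Which bonds have to be made and broken when you read `CCOC(=O)/[CH:3]=[CH:6]\[CH:5]=[CH:4]/[CH:1]=[C:2]=O>>CCOC(=O)[C@H:3]1[CH:6]=[CH:5][CH:4]=[CH:1][C:2]1=O` from left to right? As drawn, from left to right, this step is a six-electron ring closure of a dienylketene to a cyclohexa-2,4-dienone. One bond has to be made, C2-C3, and none is drawn as broken outright. What is the reactant? It is an open chain of six carbons with a ketene at one end, where C2 is the ketene carbon, double-bonded to C1 and to its oxygen. At the other end stands C3, which carries one hydrogen and the ethyl ester group and is double-bonded to C6. What happens along the chain? C6-C3 drops to a single bond, C5-C6 rises to a double bond, C4-C5 drops to a single bond, C1-C4 rises to a double bond, and C2-C1 drops to a single bond. What is new in the product? A six-membered carbon ring closed by C2-C3, in which C2 is now a ring ketone carbon and C3 a saturated stereocentre bearing its hydrogen and the ester group. The geometries come from B3LYP-D3(BJ)/def2-SVP; the barriers, electronic energies in the gas phase, count from the reactant at its lowest located minimum. +1.5 kcal/mol: by so much this step's barrier moves from B3LYP-D3(BJ)/def2-SVP, 16.1 kcal/mol, to B3LYP-D3(BJ)/def2-TZVP, 17.6 kcal/mol. That move has a median of +1.3 kcal/mol in its class (115 steps computed alike) and runs from +0.9 kcal/mol to +1.8 kcal/mol in eight of ten: this step lies inside that span. What carries over to a next step computed alike is the barrier at B3LYP-D3(BJ)/def2-SVP plus the class's median, with an allowance of 0.5 kcal/mol, as an estimate of the barrier at B3LYP-D3(BJ)/def2-TZVP: in the class itself that held for eight of ten or more of the steps. With nothing added this step's barriers at B3LYP-D3(BJ)/def2-SVP and at B3LYP-D3(BJ)/def2-TZVP lie 1.5 kcal/mol apart; the class's median added gives a sum of 17.4 kcal/mol, 0.2 kcal/mol away: within the allowance. This step is one of the 115 steps counted.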